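`C=[CH:1][N:5](C)[C:3](=C)[OH:2]`

Three groups sit on N5 in the reactant of `C=[CH:1][N:5](C)[C:3](=C)[OH:2]>>C=[C:3]=[N:5]C.C=[CH:1][OH:2]`: a methyl group, a vinyl group joined through C1, and C3, which itself bears a hydroxyl group with O2 and a methylene end. The class of this step gathers steps that start from one molecule, drawn from two public data sets and recomputed at one level, in each of which, as here, a carbon-oxygen bond forms, a carbon-nitrogen bond breaks, a carbon-oxygen bond breaks and a carbon-nitrogen single bond becomes a double bond. The class takes in which changing bonds share an atom and leaves out all else in a structure; in size the members go up to 10 non-hydrogen atoms.

What kind of molecule is the reactant? It is a single molecule, a tertiary amine nitrogen carrying two alkene units. C1 bears one hydrogen and a methylene end and is the carbon of its alkene unit that is joined to nitrogen. C3 is an enol carbon, with the hydroxyl group and the second alkene unit on the same atom.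

Which bonds change? O2 gains a new partner: C1-O2 forms. Two bonds break: N5-C1 breaks and C3-O2 breaks. N5-C3 rises to a double bond. At the saddle point, C1, O2, C3 and N5 form a ring of four atoms.

What comes out? Two molecules result. In the enol, C1 bears the hydroxyl group. In the ketenimine, C3 stands between two double bonds, one to its methylene end and one to N5, and N5 has the methyl group as its only other substituent.

In this class one molecule passes through the saddle point; level, geometries and harmonic frequencies: B3LYP-D3(BJ)/def2-SVP, gas phase; both barriers count from the minimum at the reactant end of the path. At absolute zero the vibrations still hold energy, the zero-point energy; its change up to the saddle point corrects the electronic barrier. With zero-point energy the barrier of this step reads 88.7 kcal/mol, in electronic energy 92.8 kcal/mol: they differ by the correction, -4.1 kcal/mol. -3.2 kcal/mol is the median correction over 134 of the class's steps, and -4.0 kcal/mol to -2.3 kcal/mol holds four in five of them; the step told here lies under that range. To estimate a further step of this class, take 3.2 kcal/mol off its electronic barrier and expect to be within 0.9 kcal/mol, as for at least four in five counted steps. The rule's answer for this step is 89.6 kcal/mol, the calculated barrier 88.7 kcal/mol; they part by 0.9 kcal/mol: inside the margin; the margin is the greater distance from the median to an end of the range, so a step past the end nearer the median may still fall inside it.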